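Which bonds change when this nitrone meets this nitrile, and what do I allow for on the barrier of a next step like it?

Good question; read the drawing first, starting with what sits on the atoms that react: `C=C/[CH:9]=[N+:5](/C)[O-:7].C1COC([C:1]#[N:8])O1>>C=C[C@@H:9]1[N:5](C)[O:7][C:1](C2OCCO2)=[N:8]1`. As drawn, from left to right, this step is a 1,3-dipolar cycloaddition of a nitrone to a nitrile.

In the nitrone `C=C/[CH:9]=[N+:5](/C)[O-:7]`, C9 carries one hydrogen and a vinyl group and is joined by a double bond to N5. N5 bears a methyl group and O7, and the formal charges stand there: plus on N5, minus on O7. C9 and O7 are the two ends of this unit, with N5 between them.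

The other partner, `C1COC([C:1]#[N:8])O1`, is a dioxolane, a five-membered ring of two oxygens and three carbons. The ring carbon between the two oxygens carries the cyano group, whose carbon is C1 and whose nitrogen is N8. N8 is a terminal atom with no substituent.

Now join the ends. C9-N8 forms, linking the carbon that bears the vinyl group to the cyano nitrogen, and O7-C1 forms, linking the oxygen to the cyano carbon. In the same step C9-N5 drops to a single bond, and N8-C1, triple as drawn, drops to a double bond.

The product `C=C[C@@H:9]1[N:5](C)[O:7][C:1](C2OCCO2)=[N:8]1` holds a new five-membered ring of C9, N5, O7, C1 and N8. C9 is now a stereocentre bearing hydrogen and the vinyl group, N5 is neutral, and C1 bears the dioxolane ring.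

Geometries from B3LYP-D3(BJ)/def2-SVP; on them electronic energies in the gas phase, barriers from the separated molecules. From B3LYP/def2-SVP to B3LYP-D3(BJ)/def2-SVP this step's barrier goes from 16.5 kcal/mol to 9.8 kcal/mol: by -6.7 kcal/mol. That move has a median of -6.5 kcal/mol in its class (51 steps computed alike) and runs from -7.0 kcal/mol to -5.6 kcal/mol in eight of ten: this step lies inside that span. What to allow for on a next step of this class computed alike: 0.9 kcal/mol around the barrier at B3LYP/def2-SVP with the class's median added, as in eight of ten or more of these steps. For this step the sum is 10.0 kcal/mol and the barrier at B3LYP-D3(BJ)/def2-SVP 9.8 kcal/mol: 0.2 kcal/mol apart, within the allowance; with nothing added the two barriers lie 6.7 kcal/mol apart; this step is one of the 51 steps counted.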